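What happens to the bonds in `C[Si](C)(C)O[C:6]1=[CH:4][CH2:3][O:2][C:1](=O)[CH2:7]1>>C[Si](C)(C)O[C:6]([CH:4]=[CH2:3])=[CH2:7].O=[C:1]=[O:2]`, and how high is the barrier to it?

Two bonds have to break, C7-C1 and C3-O2, and no bond forms between atoms that were apart. Four other bonds change their order: C7-C6, C4-C3 and O2-C1 each rise to a double bond, and C6-C4 drops to a single bond.

Let us read the reactant `C[Si](C)(C)O[C:6]1=[CH:4][CH2:3][O:2][C:1](=O)[CH2:7]1` to see where these bonds sit. It is a six-membered ring with one oxygen atom in it. Start at C1, the carbonyl carbon of a cyclic ester: it is bonded to O2 and to C7. O2 is bonded to C3, a methylene carbon. C3 is bonded to C4, and C4 is joined by the one double bond of the ring to C6. C6 carries the trimethylsilyloxy group and is bonded to C7, the second methylene carbon. So every bond of the ring is among those that change.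

Now go round atom by atom and keep the books. C7 gives up its bond to C1 and takes a double bond to C6 in exchange. C6 then has its double bond on the side of C7, and its link to C4 is a single bond. C4 takes up a double bond to C3, and C3 gives up its bond to O2. O2 takes a double bond to C1, and C1, which already holds the carbonyl oxygen, ends up with two double bonds to oxygen. The ring comes apart into two molecules: carbon dioxide, `O=[C:1]=[O:2]`, made of C1, O2 and the carbonyl oxygen, and the diene `[CH2:3]=[CH:4][C:6](=[CH2:7])O[Si](C)(C)C`, whose four carbons run C7, C6, C4, C3 with the trimethylsilyloxy group still on C6.

Energies are electronic, at B3LYP-D3(BJ)/def2-SVP; the barrier is counted from the minimum at the reactant end of the path; each number in a solvent rests on single points at the gas-phase geometries and is set against the gas phase; 0.5 kcal/mol or less counts as about the same. For this step the calculation finds a barrier of 27.9 kcal/mol in the gas phase. C1 and O2 are the ring atoms that leave as part of carbon dioxide. The conductor-like model lowers the barrier by 4.3 kcal/mol in acetonitrile and lowers it by 2.2 kcal/mol in toluene. The silicon atom and its three methyl groups stand apart from all the bonds that change. SMD lowers the barrier by 2.9 kcal/mol in acetonitrile and lowers it by 1.0 kcal/mol in toluene. The oxygen on C6 keeps its bond to silicon from reactant to diene. For acetonitrile SMD leaves the barrier 1.4 kcal/mol above the conductor-like model's, the larger of the two gaps between the models. Charges are IAO charges. The labelled atoms are C1, O2, C3, C4, C6 and C7, the atoms of the ring as drawn; at them C7-C1 and C3-O2 break, C7-C6, C4-C3 and O2-C1 rise to double bonds, and C6-C4 drops to a single bond. At the transition state the labelled atoms bear 0.29 e more charge, signs aside, than at the reactant end of the path. Take 100 steps computed alike whose labelled atoms bear over 0.10 e more charge, signs aside, at the transition state: acetonitrile in the conductor-like model lowers the barrier in 64 of them, leaves it about the same in 20 and raises it in 16; this step is among the 64 with the lower barrier; in SMD acetonitrile lowers this step's barrier.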